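The ring in which the bonds change holds six reacting atoms at the saddle point, arranged as a boat, and they are the labelled atoms of the reaction `c1ccc(C[C@@H:3]([O:4][CH:7]=[CH2:6])[CH:1]=[CH2:9])cc1>>c1ccc(C/[CH:3]=[CH:1]/[CH2:9][CH2:6][CH:7]=[O:4])cc1`. Read along the chain of the reactant `[CH2:6]=[CH:7][O:4][C@@H:3]([CH:1]=[CH2:9])Cc1ccccc1`, they run C9, C1, C3, O4, C7, C6. C3 is the one stereocentre of the reactant. It carries a hydrogen, the benzyl group, the ether oxygen O4 and the vinyl carbon C1, whose double bond runs out to the methylene end C9. On the other side of O4 stands a second vinyl unit, with C7 bound to the oxygen and C6 as its methylene end. The two methylene ends are separated in the drawing by four atoms: C7, O4, C3 and C1. This frame is an allyl vinyl ether, and the step is a Claisen rearrangement.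

Now follow the bonds. C6-C9 forms, joining the two methylene ends. O4-C3 breaks in the same step. C7-O4 rises to a double bond, and C6-C7 drops to a single bond. C3-C1 rises to a double bond, and C1-C9 drops to a single bond. The product `[O:4]=[CH:7][CH2:6][CH2:9]/[CH:1]=[CH:3]/Cc1ccccc1` is an open-chain aldehyde. O4 is its carbonyl oxygen on C7, C6 and C9 are two adjacent methylene groups, and C1 and C3 are the carbons of a trans double bond. The stereocentre at C3 is gone, and the benzyl group stays on C3; none of its atoms is labelled. The question that remains is how high the saddle point of this reorganisation stands.

Energies are electronic, at B3LYP-D3(BJ)/def2-SVP; the barrier is counted from the minimum at the reactant end of the path; each number in a solvent rests on single points at the gas-phase geometries and is set against the gas phase; 0.5 kcal/mol or less counts as about the same. The calculation finds a barrier of 29.7 kcal/mol in the gas phase. In the conductor-like model acetonitrile lowers the barrier by 1.4 kcal/mol and toluene lowers it by 0.7 kcal/mol. In SMD acetonitrile lowers the barrier by 1.4 kcal/mol and toluene lowers it by 1.1 kcal/mol. For each solvent the two continuum models, the conductor-like one and SMD, give barriers within 0.5 kcal/mol of each other. By charge is meant the IAO charge. The labelled atoms as drawn are C1, C3, C6, C7, C9 and O4, and at them C6-C9 forms, O4-C3 breaks, C7-O4 rises to a double bond, C3-C1 rises to a double bond, C6-C7 drops to a single bond and C1-C9 drops to a single bond. Signs aside, the labelled atoms bear about as much charge at the transition state as at the reactant end of the path. Take 100 steps computed alike whose labelled atoms bear about as much charge, signs aside, at the transition state: acetonitrile in the conductor-like model lowers the barrier in 51 of them, leaves it about the same in 33 and raises it in 16; this step is among the 51 with the lower barrier; in SMD acetonitrile lowers this step's barrier.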